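Start at the reactant end, where every bond is as drawn: `C#C` on one side and `CCCSO` on the other. With labels on the reacting atoms, the whole step reads `[CH:3]#[CH:7].CCC[S:1][OH:6]>>CCC[S@:1]([CH:7]=[CH2:3])=[O:6]`.

Take the left side. C3 and C7 are joined by a triple bond, and each of the two carbons carries one hydrogen. In the other molecule a propyl chain sits on S1, S1 is bonded to O6, and O6 carries H6. Now the right side. S1 holds the propyl chain, O6 (now by a double bond) and C7, and it is drawn as a stereocentre. C3 and C7 are still bonded to each other, now by a double bond, and C3 has gained H6. Nothing happens at the propyl chain, so I leave it aside. Two bonds form, C3-H6 and C7-S1, and one breaks, O6-H6. For anyone planning this chemistry, the atoms to keep an eye on are H6, which changes partner from O6 to C3, and S1, which picks up C7.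

The step drawn here, read from left to right, is a syn addition of a sulfenic acid to an alkyne over five centres, giving the vinyl sulfoxide.

Some ground rules for the numbers: here the level is B3LYP-D3(BJ)/def2-SVP in the gas phase, energies are told in electronic energy and a barrier is measured from the complex of the two partners, save where something else is named. In the same spirit, bond orders are Wiberg bond orders in the IAO basis and charges are IAO charges. Along the path the bonds change in one stage.

Watch H6 with its two neighbours, O6 and C3, along with the pair S1 and C7. In the computed path, the point at 24% of the stretch of the path in which the bonds change has an electronic energy at B3LYP-D3(BJ)/def2-SVP in the gas phase of 9.5 kcal/mol above the complex of the two partners, with 1.80 Å for C3-H6 (bond order 0.10), 2.58 Å for C7-S1 (0.15), 1.00 Å for O6-H6 (0.76).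

Where does the transition state lie? The transition state comes at 51% of the stretch of the path in which the bonds change.

How high does that saddle point stand? The climb comes out as a 14.6 kcal/mol barrier above the complex of the two partners, in electronic energy at B3LYP-D3(BJ)/def2-SVP in the gas phase. Right beside it stands an 18.3 kcal/mol barrier above the complex of the two partners, in electronic energy at ωB97M-V/def2-TZVP//B3LYP-D3(BJ)/def2-SVP in the gas phase.

Does this transition state count as early or late? Early or late is judged here by the bond orders: on average the three forming and breaking bonds have come 38% of their way at the transition state (early under 40%, late over 60%), which makes it early; the place on the way, in per cent of the stretch, is a second measure.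

Then look again at the same atoms, with C3-H6, C7-S1 and O6-H6 as the bonds to read. On the computed path, the point at 95% of the stretch of the path in which the bonds change has an electronic energy at B3LYP-D3(BJ)/def2-SVP in the gas phase of 12.7 kcal/mol below the complex of the two partners, with 1.10 Å for C3-H6 (bond order 0.89), 2.00 Å for C7-S1 (0.78), 1.93 Å for O6-H6 (0.05).

The point at 95% of that stretch is not the path's end: its energy stands 8.2 kcal/mol above the minimum at the product end of the path. The step has a -20.9 kcal/mol reaction energy between the minima at the two ends of the path, in electronic energy at B3LYP-D3(BJ)/def2-SVP in the gas phase.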